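Study notes, for later me. Start with the drawing. In `CC/[CH:5]=[N+:1](/C)[O-:6]`, C5 carries an ethyl group and one hydrogen, its neighbour N1 carries a methyl group and the positive formal charge, and O6 on N1 carries the negative formal charge. In `CS(=O)(=O)[C:4](C)=[CH2:7]`, C4 carries a methyl group and the methylsulfonyl group, while C7 is a bare methylene end, with the double bond between them. The drawing finishes at `CC[C@@H:5]1[N:1](C)[O:6][CH2:7][C@:4]1(C)S(C)(=O)=O`. That molecule holds a five-membered ring and shows no formal charges. Going round the ring: C5, N1, O6, C7, C4, and back to C5. Both C5 and C4 are drawn as stereocentres in the product.

C5-C4 forms, joining the carbon with the ethyl group to the carbon with the methylsulfonyl group. O6-C7 forms as well, tying the oxygen to the methylene end. C5-N1 drops to a single bond, and C4-C7 drops to a single bond. N1 keeps its methyl group. C4 keeps both of its groups and has no hydrogen in the drawing.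

As drawn, from left to right, this step is a 1,3-dipolar cycloaddition of a nitrone to an alkene.

C5, N1 and O6 come from the nitrone, C4 and C7 from the alkene. Convention for the energies below: unless something else is named, barriers are counted from the complex of the two partners and given in electronic energy, in the gas phase, at B3LYP-D3(BJ)/def2-SVP. For the bonds, bond orders are Wiberg bond orders in the IAO basis and charges are IAO charges.

In the calculation the step passes through the exo transition state. The path runs in one stage. Where does the transition state lie? The transition state lies at 54% of the stretch of the path in which the bonds change. What do C5-C4 and O6-C7 look like at that spot? Once 54% of the stretch of the path in which the bonds change lies behind, the electronic energy at B3LYP-D3(BJ)/def2-SVP in the gas phase has come to 16.9 kcal/mol above the complex of the two partners; C5-C4 measures 2.26 Å (bond order 0.36), O6-C7 measures 1.95 Å (0.47).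

How high is the climb to it? The climb comes out as a barrier of 16.9 kcal/mol at B3LYP-D3(BJ)/def2-SVP in the gas phase, in electronic energy, above the complex of the two partners. Beside it stands a barrier of 20.4 kcal/mol at ωB97M-V/def2-TZVP//B3LYP-D3(BJ)/def2-SVP in the gas phase, in electronic energy, above the complex of the two partners.

How far have the bond changes come at the transition state? Judged by how far the bond changes have come at the transition state, 42% on average (under 40% early, over 60% late), the transition state is central; the per cent of the stretch says where it lies on the way, which is another measure.

Then C5-C4 and O6-C7 again: once 97% of the stretch of the path in which the bonds change lies behind, the electronic energy at B3LYP-D3(BJ)/def2-SVP in the gas phase has come to 6.0 kcal/mol below the complex of the two partners; C5-C4 measures 1.75 Å (bond order 0.86), O6-C7 measures 1.48 Å (0.92). The path goes on beyond the point at 97% of that stretch: the energy there is still 8.8 kcal/mol above the minimum at the product end of the path. Across the step the calculation gives a -14.8 kcal/mol reaction energy at B3LYP-D3(BJ)/def2-SVP in the gas phase, in electronic energy, between the minima at the two ends of the path.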